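`C[C:1](=O)[O:5]/[CH:3]=[N:8]/c1cccc(C(F)(F)F)c1`

C1 is the carbonyl carbon of an acetyl group, and it sits on O5. O5 is bonded to C3, a carbon bearing one hydrogen, and C3 is double-bonded to N8. N8 carries a benzene ring with a trifluoromethyl group in the meta position.

What do the two sides look like? The step as drawn is `C[C:1](=O)[O:5]/[CH:3]=[N:8]/c1cccc(C(F)(F)F)c1>>C[C:1](=O)[N:8](c1cccc(C(F)(F)F)c1)[CH:3]=[O:5]`. As drawn, from left to right, this step is a Mumm rearrangement. N8-C1 forms and O5-C1 breaks. C3-O5 rises to a double bond and C3-N8 drops to a single bond. On the right, N8 carries the acetyl group, the aryl ring and C3, which is a formyl carbon bonded to O5.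

What should the barrier depend on? The forecaster pictured the lone pair of N8 attacking C1 in a tightly coupled change. It reasoned that the cost would lie in the geometry of that arrangement and in a partial loss of conjugation in the reactant. The forecaster thought that the trifluoromethyl group would make N8 a somewhat weaker nucleophile. The aryl ring on N8 should add a little to the barrier as well.

And where should the step lead? The forecaster expected a clearly downhill step. It argued that two carbonyl groups sharing the lone pair of N8 should outweigh the ester and imine of the reactant. The new formyl group should add a further gain, and the aryl ring should temper that gain slightly.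

How high is the barrier? Barriers are counted from the reactant at its lowest located minimum; unless something else is named they are given in electronic energy, in the gas phase, at ωB97M-V/def2-TZVP//B3LYP-D3(BJ)/def2-SVP. The calculation arrives at a 25.0 kcal/mol barrier in electronic energy above the reactant at its lowest located minimum at ωB97M-V/def2-TZVP//B3LYP-D3(BJ)/def2-SVP in the gas phase. The blind forecast of 30.0 kcal/mol for the barrier in electronic energy above the reactant at its lowest located minimum at ωB97M-V/def2-TZVP//B3LYP-D3(BJ)/def2-SVP in the gas phase was 5.0 kcal/mol too high.

Does the kind of energy change that number? Zero-point energy is the first move away from the bare value, with a 24.1 kcal/mol barrier in electronic energy with zero-point energy above the reactant at its lowest located minimum at ωB97M-V/def2-TZVP//B3LYP-D3(BJ)/def2-SVP in the gas phase. Enthalpy comes next, with a 23.8 kcal/mol barrier in enthalpy above the reactant at its lowest located minimum at ωB97M-V/def2-TZVP//B3LYP-D3(BJ)/def2-SVP in the gas phase. Free energy then shows a 24.9 kcal/mol barrier in free energy (harmonic, 1 atm) above the reactant at its lowest located minimum at ωB97M-V/def2-TZVP//B3LYP-D3(BJ)/def2-SVP in the gas phase. Treating the low modes in the other way brings a 24.7 kcal/mol barrier in free energy (low modes after Grimme, 1 atm) above the reactant at its lowest located minimum at ωB97M-V/def2-TZVP//B3LYP-D3(BJ)/def2-SVP in the gas phase. A standard state names the reference concentration or pressure at which each dissolved species is counted in a free energy. The molar reference gives a 24.9 kcal/mol barrier in free energy (harmonic, 1 M) above the reactant at its lowest located minimum at ωB97M-V/def2-TZVP//B3LYP-D3(BJ)/def2-SVP in the gas phase. With the low modes treated as before, the same reference gives a 24.7 kcal/mol barrier in free energy (low modes after Grimme, 1 M) above the reactant at its lowest located minimum at ωB97M-V/def2-TZVP//B3LYP-D3(BJ)/def2-SVP in the gas phase.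

What do other levels make of the same geometries? With the saddle point and the minima on both sides kept as optimised at B3LYP-D3(BJ)/def2-SVP, the barrier in electronic energy above the reactant at its lowest located minimum in the gas phase comes to 22.4 kcal/mol at B3LYP-D3(BJ)/def2-SVP, 24.4 kcal/mol at B3LYP/6-31G(d), 25.2 kcal/mol at ωB97X-D/def2-SVP, 25.0 kcal/mol at ωB97X-D/def2-TZVP and 25.0 kcal/mol at ωB97M-V/def2-TZVP. Taken one at a time, set against B3LYP-D3(BJ)/def2-SVP, B3LYP/6-31G(d)//B3LYP-D3(BJ)/def2-SVP raises the barrier, counted from the reactant at its lowest located minimum, by 2.0 kcal/mol, both in electronic energy in the gas phase. Likewise, set against B3LYP-D3(BJ)/def2-SVP, ωB97X-D/def2-SVP//B3LYP-D3(BJ)/def2-SVP raises the barrier, counted from the reactant at its lowest located minimum, by 2.8 kcal/mol, both in electronic energy in the gas phase. Finally, set against B3LYP-D3(BJ)/def2-SVP, ωB97X-D/def2-TZVP//B3LYP-D3(BJ)/def2-SVP raises the barrier, counted from the reactant at its lowest located minimum, by 2.6 kcal/mol, both in electronic energy in the gas phase.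

Where does the path end? The path has a -14.1 kcal/mol reaction energy in electronic energy between the minima at the two ends of the path at ωB97M-V/def2-TZVP//B3LYP-D3(BJ)/def2-SVP in the gas phase. The same path has a -15.6 kcal/mol reaction energy in electronic energy between the minima at the two ends of the path at B3LYP-D3(BJ)/def2-SVP in the gas phase. The step shows a -11.1 kcal/mol reaction energy in electronic energy between the separate, relaxed molecules of the two sides at ωB97M-V/def2-TZVP//B3LYP-D3(BJ)/def2-SVP in the gas phase. The blind forecast of -16.0 kcal/mol for the reaction energy in electronic energy between the separate, relaxed molecules of the two sides at ωB97M-V/def2-TZVP//B3LYP-D3(BJ)/def2-SVP in the gas phase was 4.9 kcal/mol too low.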